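`COc1ccccc1[S@@:4](=[O:9])[S:1][CH3:7]`

Three substituents sit on S4 in the reactant `COc1ccccc1[S@@:4](=[O:9])[S:1][CH3:7]`: an aryl ring bearing a methoxy group ortho to the sulfur, the oxygen O9 drawn with a double bond, and S1. S4 is drawn as a stereocentre. S1 carries a methyl group whose carbon is C7, and H7 is one of the three hydrogens on C7. The step as drawn is `COc1ccccc1[S@@:4](=[O:9])[S:1][CH3:7]>>COc1ccccc1[S:4][OH:9].[S:1]=[CH2:7]`. As drawn, from left to right, this step is a syn elimination of a thiosulfinate over five centres, giving a thiocarbonyl compound and a sulfenic acid. O9 and H7 stand at the two ends of the chain O9, S4, S1, C7, H7, and at the transition state these reacting atoms form a ring of five atoms. O9 takes up H7: the H7-O9 bond forms and the H7-C7 bond breaks. The S1-S4 bond breaks as well, and the reactant parts into two molecules. C7-S1 rises to a double bond, and S4-O9 drops to a single bond. In the thiocarbonyl compound `[CH2:7]=[S:1]`, the methylene carbon C7 is doubly bonded to S1; in the sulfenic acid `COc1ccccc1[S:4][OH:9]`, S4 bears the aryl ring and the hydroxyl oxygen O9. Geometries from B3LYP-D3(BJ)/def2-SVP; on them electronic energies in the gas phase, barriers from the reactant at its lowest located minimum. +10.9 kcal/mol: by so much this step's barrier moves from B3LYP-D3(BJ)/def2-SVP, 17.6 kcal/mol, to ωB97M-V/def2-TZVP, 28.5 kcal/mol. Of its class 96 steps are computed alike: for them that move has a median of +10.6 kcal/mol, and eight of ten lie between +9.5 kcal/mol and +11.8 kcal/mol: this step lies inside that span. The class's median added to the barrier at B3LYP-D3(BJ)/def2-SVP estimates the barrier at ωB97M-V/def2-TZVP for a next step computed alike, 1.2 kcal/mol being the allowance: eight of ten or more of the steps counted came within the allowance. Left as they are, this step's two barriers are 10.9 kcal/mol apart; the class's median added gives a sum of 28.2 kcal/mol, 0.3 kcal/mol away: within the allowance. This step is itself among the 96 steps counted.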